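Notes to self, for rereading. Start with the drawing: `C[Si](C)(C)C[C:6]#[N+:2][CH-:4][C:7](C)=[CH2:3]>>C[Si](C)(C)C[C:6]1=[N:2][CH:4]=[C:7](C)[CH2:3]1`. C6 carries a trimethylsilylmethyl group. C7 carries a methyl group and is doubly bonded to C3, a methylene end. C4 has one hydrogen and the formal negative charge, and N2 has the formal positive charge and a triple bond to C6. The step drawn here, read from left to right, is a 1,5-electrocyclisation of a C-vinyl nitrile ylide.

Bond bookkeeping. One bond forms, C6-C3, and no bond breaks. The product `C[C:7]1=[CH:4][N:2]=[C:6](C[Si](C)(C)C)[CH2:3]1` holds a five-membered ring. As drawn, C4-C7 rises to a double bond, C7-C3 drops to a single bond and C6-N2 drops from a triple to a double bond. C4-N2 is drawn single on both sides, so only a computed bond order can say what happens to it.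

Questions to keep in view. How long is the new bond at the transition state, and how far has it come? What have the neighbouring bonds done by then? Which of the two closing atoms changes its charge on the way there? Where between reactant and product does the saddle point lie? How high is it, and where does the step end?

Ground rules for the numbers: bond orders are Wiberg bond orders in the IAO basis and charges are IAO charges, at B3LYP-D3(BJ)/def2-SVP. The saddle point has C6-C3 measuring 2.44 Å at the transition state and a bond order of 0.31 for C6-C3. For comparison, the ring in the product has C6-C3 measuring 1.52 Å at the product end of the path. C6-C3 stands at 25% of its change in bond order at the transition state. Along the chain, the same structure has a bond order of 1.32 for C4-C7, a bond order of 1.54 for C7-C3 and a bond order of 1.38 for C4-N2.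

Now the closing atoms. C6 has a charge of -0.03 e on C6 at the reactant end of the path, beside a charge of 0.05 e on C6 at the transition state. C3 has a charge of -0.34 e on C3 at the reactant end of the path, beside a charge of -0.35 e on C3 at the transition state.

Position and shape of the path: the transition state is early, and the path runs in one stage.

Last, the energies. For these, energies are given in free energy (harmonic, 1 atm) at ωB97M-V/def2-TZVP//B3LYP-D3(BJ)/def2-SVP in the gas phase, unless something else is named, and a barrier is counted from the reactant at its lowest located minimum. The climb to the saddle point is a barrier above the reactant at its lowest located minimum, in free energy (harmonic, 1 atm) at ωB97M-V/def2-TZVP//B3LYP-D3(BJ)/def2-SVP in the gas phase that comes to 9.0 kcal/mol. The step ends with a reaction energy between the reactant and the product, each at its lowest located minimum, in free energy (harmonic, 1 atm) at ωB97M-V/def2-TZVP//B3LYP-D3(BJ)/def2-SVP in the gas phase that comes to -46.7 kcal/mol.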